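How high is the barrier to turning the amide in this molecule? Start with the drawing: `c1c(C2CC2)cc(c2[o:4][c:6](c(Cl)c12)[C:3](=[O:1])[N:2]1[CH2:5]C(=O)N(C[CH2:7]1)[C@H]1CC[C@H](O)CC1)C(F)(F)F`

C3 is the carbonyl carbon; it holds O1, joins the benzofuran at C6, and joins N2, a nitrogen of the six-membered ring that also holds a second carbonyl. Chlorine sits on the furan carbon beside C6, and O4 lies on the other side of C6. The far nitrogen of that ring carries a hydroxycyclohexyl group, and the benzene half of the benzofuran carries a cyclopropyl and a trifluoromethyl group. The moving part is C3-N2. The motion is a turn around the bond from carbon to nitrogen of a tertiary amide. N2 has C5 and C7 as its ring neighbours; C5 leads to the ring carbonyl, and C7 leads to a further methylene.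

The forecaster began from the bond itself: turning it would break the donation of the nitrogen lone pair into the carbonyl, and that loss would set most of the barrier. Several features seemed likely to cheapen the turn, starting with the aryl ring on C3, which competed for the carbonyl's electron demand. The ring carbonyl beside C5 pulled electron density from N2 and made it a poorer donor, while the chlorine beside the attachment point crowded the amide and twisted the benzofuran, leaving a strained start that the saddle partly relieved. O4 perhaps offered a little electrostatic steering as well. For the end forms the forecaster saw methylenes of one ring, equal in bulk, and let dipoles and weak contacts decide: C5 facing O1 gained a contact through its more acidic hydrogens but aligned the carbonyl dipoles less well, and these nearly cancelled, leaving the end a touch above the start. At the saddle the forecaster pictured N2 out of conjugation and pyramidalized, with the axis stretched.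

Behind geometries and energies stands a neural network potential, OrbMol v2. The side of O1 is held by C7 in the starting form and by C5 in the final form. Counting starts at the first minimum, with gas-phase electronic energy, save where noted. The path crosses a saddle point 17.2 kcal/mol above the start in electronic energy, and it carries a barrier of 17.0 kcal/mol in free energy at 298 K, Grimme's treatment of low modes. The path was traced from a single initial conformer. The step ends 1.2 kcal/mol above its start in electronic energy, and in free energy at 298 K the end lies at 1.5 kcal/mol against the start. That leaves a barrier of 16.0 kcal/mol in electronic energy for the way back. Just one of the two ways over the top was computed.

Now the geometry. At the top of the barrier C3-N2 is 1.43 Å; it is 1.36 Å in the starting form and 1.36 Å in the final form. The angle sum at N2 reads about 335° at the top of the barrier, against 359° in the starting form and 358° in the final form. The dihedral angle O1-C3-N2-C7 reads 66° at the top of the barrier, against about 5° in the starting form and about 165° in the final form. The torsion O1-C3-N2-C5 moves from about -165° in the starting form to -63° at the top of the barrier and to about 0° in the final form. At the top of the barrier C7 and C5 straddle the carbonyl plane and lean toward O1. C3-O1 runs from 1.22 Å in the starting form to 1.20 Å at the top of the barrier and to 1.22 Å in the final form. The group joined through C3-C6 turns as well: the departure from flat about C3-C6 runs from about 45° through about 0° at the top of the barrier to about 35°. C3-C6 moves from 1.49 Å through 1.47 Å at the top of the barrier to 1.49 Å. The potential imitates ωB97M-V with def2-TZVPD.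

Now the verdicts. For the barrier in electronic energy the guess was 14.5 kcal/mol, 2.7 kcal/mol too low. The forecast of 0.3 kcal/mol for end minus start in electronic energy was 0.9 kcal/mol too low. The guess of 1.44 Å for the axis at the transition state came out 0.01 Å too long.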